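`CC(=O)c1ccc([C@:9]2(C)[CH2:7][C:5](=O)[O:8]2)cc1`

The bonds to be made and broken join the labelled atoms C5, C7, O8 and C9 in the reaction as drawn: `CC(=O)c1ccc([C@:9]2(C)[CH2:7][C:5](=O)[O:8]2)cc1>>CC(=O)c1ccc([C:9](C)=[O:8])cc1.O=[C:5]=[CH2:7]`. As drawn, from left to right, this step is a [2+2] cycloreversion of a beta-lactone to a ketene and a carbonyl compound. The reactant is a single molecule built around a four-membered ring of three carbons and one oxygen. Within that ring, C5 is the carbonyl carbon of the lactone, and it bears an exocyclic oxygen that carries no label. O8 is the ring oxygen, singly bonded to C5 and to C9. C7 is a methylene carbon with two hydrogens, set between C5 and C9. C9 is a quaternary carbon and the one stereocentre of the molecule: beyond O8 and C7, it bears a methyl group and a benzene ring. That benzene ring carries an acetyl group para to C9, and none of the bonds of this acetyl group changes. All three species are neutral as drawn, and each hydrogen stays on its carbon. Two bonds break, C7-C9 and O8-C5, and they lie opposite each other in the ring. The two remaining ring bonds stay in place and change their order. C9-O8 rises to a double bond, which gives the ketone `CC(=O)c1ccc([C:9](C)=[O:8])cc1`: C9 now bears O8, the methyl group and the benzene ring, it is no longer a stereocentre, and the benzene ring holds two acetyl groups para to each other. C7-C5 rises to a double bond, which gives the ketene `[CH2:7]=[C:5]=O`: C5 now bears only C7 and its exocyclic oxygen.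

B3LYP-D3(BJ)/def2-SVP, gas phase, for energies, geometries and harmonic frequencies alike; in this class one molecule passes through the saddle point, and both barriers count from the reactant at its lowest located minimum. The energy that vibrations keep at absolute zero, the zero-point energy, differs between starting point and saddle point: that difference is added. 47.4 kcal/mol in electronic energy, 44.4 kcal/mol with zero-point energy: a correction of -3.0 kcal/mol. Over 166 counted reactions of the class: a median of -3.0 kcal/mol, -3.5 kcal/mol to -2.6 kcal/mol for four in five. A margin of 0.5 kcal/mol around the electronic barrier less 3.0 kcal/mol took in at least four in five of these reactions: keep it for a further reaction. Here: 44.4 kcal/mol with the median correction, 44.4 kcal/mol by the calculation: 0.0 kcal/mol apart, inside the margin. With the geometries unchanged, a better level, ωB97M-V/def2-TZVP, gives this step an electronic barrier of 54.5 kcal/mol.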